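`O=[C:9]1[CH2:7][CH:8]=[CH:4][CH2:5][O:3]1>>O=[C:9]=[O:3].[CH2:7]=[CH:8][CH:4]=[CH2:5]`

`C[C:8]1=[CH:4][CH2:5][O:3][C:9](=O)[CH2:7]1>>C[C:8]([CH:4]=[CH2:5])=[CH2:7].O=[C:9]=[O:3]`

One class holds both reactions shown: taken from left to right as drawn, either one is a retro-hetero-Diels-Alder loss of carbon dioxide from a 3,6-dihydro-2-pyranone to a diene.

Both reactions have the same two sides in outline: on the left-hand side stands one molecule, a six-membered ring that holds one ring oxygen and a carbonyl group; on the right-hand side stand two molecules, carbon dioxide and a diene. In both, C7-C9 breaks and C5-O3 breaks, and the ring is gone. C7-C8 rises to a double bond, and C4-C5 rises to a double bond; these are the two double bonds of the diene. C8-C4 drops to a single bond. O3-C9 rises to a double bond in carbon dioxide. The one group that is changed stands on C8: the hydrogen member has a hydrogen atom there, the methyl member a methyl group. On the left-hand side, C8 is a ring carbon whose own bonds change, next to C7, which loses its bond to C9. On the right-hand side the group stands on C8 as an inner carbon of the diene, bonded to C7 and C4.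

The four reaction energies are computed at B3LYP-D3(BJ)/def2-SVP for the gas phase; which member has the lower, that is the more negative, reaction energy is said only for differences above 1.0 kcal/mol; both reaction energies are defined alike: the difference between the separate, relaxed molecules of the two sides, with the left-hand side subtracted; neither kind of energy has structures of its own: structures and harmonic frequencies are those of B3LYP-D3(BJ)/def2-SVP; in the free energies the temperature is 298.15 K and each molecule is an ideal gas at 1 atm; two product molecules have more free motion than the one reactant had, and only the free energy counts that gain of entropy.

The reaction energies in electronic energy are 1.4 kcal/mol (the hydrogen member) and 2.8 kcal/mol (the methyl member): the hydrogen member is lower in reaction energy by 1.4 kcal/mol.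

In free energy, -12.2 kcal/mol is computed as the reaction energy of the hydrogen member, -11.0 kcal/mol as that of the methyl member; the difference comes to 1.2 kcal/mol, and the lower value belongs to the hydrogen member.

The difference, the methyl member's reaction energy less the hydrogen member's, is itself a reaction energy: that of a formal exchange, the methyl member's reaction run forwards and the hydrogen member's run backwards.

From electronic energy to free energy, -13.6 kcal/mol is the shift of the hydrogen member's reaction energy and -13.8 kcal/mol that of the methyl member's; with its sign, the difference is +1.4 kcal/mol before and +1.2 kcal/mol after the change, 0.2 kcal/mol apart.

From 247 reactions of this class 300 pairs were formed and counted: 0.5 kcal/mol is the median size of a difference's change, 14.4 kcal/mol that of a reaction energy's shift; in eight pairs out of ten the change is 1.2 kcal/mol or less; for the 215 pairs that can be ranked in electronic energy, the ranking in free energy is the same in 176, reversed in 1 and too close to call in 38; this pair was itself counted.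

For a pair of the class that was not counted, take the difference as it stands in electronic energy and use that value in free energy: eight pairs out of ten stay within 1.2 kcal/mol; in 176 of the 215 ranked pairs the lower member stays the same; one reaction energy alone shifts by 14.4 kcal/mol in the median, at least double the 0.5 kcal/mol of a difference; agreement between the two settings is counted; the accuracy of the harmonic treatment is a separate matter.

In this pair the difference changes by 0.2 kcal/mol, within the rule's 1.2 kcal/mol; and the hydrogen member keeps the lower reaction energy from electronic energy to free energy.

How often such an estimate holds was counted on some computed cases of the class; for further cases it may hold less often.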